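Question: which bonds change in this step, and what margin belongs on its barrier?

In `COC(=O)[C:2]1=[C:1](C=O)[C@@H:8]2[CH:11]=[CH:6][C@H:5]1[CH2:10][CH2:3]2>>COC(=O)[c:2]1[c:1](C=O)[cH:8][cH:11][cH:6][cH:5]1.[CH2:10]=[CH2:3]`, an ester group sits on C2 and a formyl group on C1, the two ends of a ring double bond; C2 is bonded to the bridgehead carbon C5 and C1 to the bridgehead carbon C8, and each bridgehead bears one hydrogen.

As drawn, from left to right, this step is a retro-Diels-Alder loss of an alkene from a bicyclooctadiene to an arene.

The reactant has three two-carbon bridges between C5 and C8: C1-C2 and C6-C11, both drawn double, and a saturated bridge of the methylene carbons C10 and C3. The two bonds to that saturated bridge, C8-C3 and C5-C10, break. C10-C3 rises to a double bond, and the bridge leaves as ethene. The six carbons C1, C2, C5, C6, C11 and C8 make up the ring of the arene: C8-C1, C8-C11, C2-C5 and C5-C6, drawn single in the reactant, gain double-bond character, and C1-C2 and C6-C11, drawn double in the reactant, become ring bonds of the arene.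

As its zero a barrier has the reactant at its lowest located minimum; a solvent model enters by single points alone, on the geometries optimised in the gas phase; the level is B3LYP-D3(BJ)/def2-SVP throughout, and the kind of energy is electronic. From the gas phase to a conductor-like polarizable continuum model of acetonitrile this step's barrier goes from 29.6 kcal/mol to 28.8 kcal/mol, and the shift is -0.8 kcal/mol. In the class as counted, 158 steps, the shifts centre on a median of -0.7 kcal/mol, with eight of ten inside -1.2 kcal/mol to -0.1 kcal/mol; this step, itself counted, lies within that span. With a further step of the class in view, the estimate of the barrier in the conductor-like model of acetonitrile is the value in the gas phase less 0.7 kcal/mol; the margin that goes with the estimate is 0.6 kcal/mol, the farthest that the span runs from its median; the margin speaks of the shift alone and leaves open whether the continuum model is right; the margin of this class is larger than half of its median shift (0.6 kcal/mol against 0.7 kcal/mol): in eight of ten counted steps the barrier shifts the same way, by -1.2 kcal/mol at one end and -0.1 kcal/mol at the other. Taking this step as the case, 29.6 kcal/mol less 0.7 kcal/mol is 28.9 kcal/mol; computed in the conductor-like model of acetonitrile, the barrier is 28.8 kcal/mol; the gap, 0.1 kcal/mol, lies inside the margin; the barrier in the gas phase, left as it is, lies 0.8 kcal/mol from the value computed in the conductor-like model of acetonitrile.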